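`C[O:7][CH2:3][C@@H:1](O)[O:9]O`

Notes on this one, groups as drawn: C1 holds a hydroxyl group, one hydrogen and a hydroperoxide group tied on through O9, and its neighbour C3 is a methylene carbon with a methoxy group tied on through O7, the whole step being `C[O:7][CH2:3][C@@H:1](O)[O:9]O>>C[O:7][C@@H:1](O)[CH2:3][O:9]O`. In this step two carbon-oxygen bonds form and two carbon-oxygen bonds break; the steps of its class, steps that start from one molecule, taken from two public data sets and computed anew, all share this pattern of bonds between the same elements. For the class it counts which bonds change and which of them share an atom, nothing else in the molecule; no member has more than 9 non-hydrogen atoms. O7 is an ether oxygen that links C3 to a methyl group. O9 is the inner oxygen of the peroxide link, and the outer oxygen bears the hydrogen. C1 and C3 are bonded to each other, so the two reacting carbons are neighbours, and each of them also holds one of the two reacting oxygens. Going by the labels, C1-O9 breaks and C3-O7 breaks, while C1-O7 forms and C3-O9 forms. Each of the four reacting atoms is an end of one lost bond and one new bond. At the saddle point C1, O7, C3 and O9 form a ring of four atoms. New in the product are the two bonds that swap the groups: C1 now bears the methoxy group beside its hydroxyl group and one hydrogen, and C3 now bears the hydroperoxide group and two hydrogens. Counted from the minimum at the reactant end of the path: electronic energies, gas phase, geometries from B3LYP-D3(BJ)/def2-SVP throughout. -5.3 kcal/mol: by so much this step's barrier moves from M06-2X/def2-TZVP, 84.1 kcal/mol, to ωB97M-V/def2-TZVP, 78.8 kcal/mol. In its class, 127 steps computed alike, the same change comes to -5.4 kcal/mol in the median and to between -6.3 kcal/mol and -3.8 kcal/mol in eight of ten: this step lies inside that span. The barrier at ωB97M-V/def2-TZVP of a next step computed alike is estimated by its barrier at M06-2X/def2-TZVP with the class's median added, give or take 1.6 kcal/mol: it held in eight of ten or more of these steps. Taken as it is, this step's barrier at M06-2X/def2-TZVP misses the one at ωB97M-V/def2-TZVP by 5.3 kcal/mol; the class's median added gives a sum of 78.7 kcal/mol, 0.1 kcal/mol away: within the allowance. The 127 steps counted include this step.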